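`C[C:3]#[CH:2].C1CC1[S:8][OH:5]`

One group changes, and only one: the cyclopropyl group on S8 becomes an isopropyl group. I look at what that swap is. The cyclopropyl group is a ring of three carbons. The isopropyl group has three carbons too, but open, branched at the carbon bonded to S8. Everything else stays as drawn.

I write out the two reactions. The cyclopropyl member is `C[C:3]#[CH:2].C1CC1[S:8][OH:5]>>C/[CH:3]=[CH:2]/[S@:8](C1CC1)=[O:5]`. The isopropyl member is `C[C:3]#[CH:2].CC(C)[S:8][OH:5]>>CC(C)[S@:8](/[CH:2]=[CH:3]/C)=[O:5]`. Both start from `C#CC`.

Now I read the bonds off the drawings. C2-S8 forms. C3-H5 forms. O5-H5 breaks. The hydrogen travels from O5 to C3, and S8 attaches to C2. The varied group is bonded directly to S8. S8 gains a bond. The change therefore sits on a reacting atom, and not next to one or further off.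

I have three questions. What does the swap do to the barrier? What happens to the new bond at S8? What happens to the hydrogen moving between O5 and C3?

The barrier comes first, and I fix the convention for it: The level is ωB97M-V/def2-TZVP//B3LYP-D3(BJ)/def2-SVP in the gas phase, the energies are given in electronic energy and a barrier is counted from the separated molecules, unless something else is named. In the calculation, going from the cyclopropyl member to the isopropyl member lowers the barrier in electronic energy above the separated molecules at ωB97M-V/def2-TZVP//B3LYP-D3(BJ)/def2-SVP in the gas phase by 2.2 kcal/mol, from 19.0 kcal/mol to 16.8 kcal/mol.

Next, the transition state of each member. I need a scale for the bonds there: the bond orders are of Wiberg's kind, in the IAO basis, at B3LYP-D3(BJ)/def2-SVP. I start with C2-S8, the bond at the changed atom, then go on to C3-H5 and O5-H5. The optimised structures answer for all three: the two members are about the same in the C3-H5 distance, the C2-S8 distance, the O5-H5 distance, the mean share of their change in bond order that the three forming and breaking bonds have made and the synchronicity, all at the transition state.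

I take the moving hydrogen one member at a time. O5-H5 and C3-H5 are about equally far along at the transition state of the cyclopropyl member. O5-H5 and C3-H5 are about equally far along at the transition state of the isopropyl member.

Where on the path does the saddle point stand? The transition state is early in both members.

I go on to where the step ends. The products are `C/C=C/[S@@](=O)C1CC1` and `C/C=C/[S@](=O)C(C)C`. For these two, the reaction energy in electronic energy between the separate, relaxed molecules of the two sides at ωB97M-V/def2-TZVP//B3LYP-D3(BJ)/def2-SVP in the gas phase for the cyclopropyl member, -29.3 kcal/mol, and that for the isopropyl member, -30.2 kcal/mol, are about the same.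

I return to the barrier once more. The barrier in electronic energy above the separated molecules at B3LYP-D3(BJ)/def2-SVP in the gas phase for the cyclopropyl member, 11.8 kcal/mol, and that for the isopropyl member, 11.3 kcal/mol, are about the same.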